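`CC[C-:6]([N+:4](C)=[CH2:9])[CH:7]=[C:3](C)[CH3:2]>>CC/[C:6]([N:4](C)[CH3:9])=[CH:7]/[C:3](C)=[CH2:2]`

`C[N+:4](=[CH2:9])[C-:6](C#N)[CH:7]=[C:3](C)[CH3:2]>>C[N:4]([CH3:9])/[C:6](C#N)=[CH:7]\[C:3](C)=[CH2:2]`

As drawn, from left to right, either reaction is a [1,6] shift of hydrogen from a methyl group, cis to the dipole on the far carbon of the vinyl group, to the methylene end of a vinyl azomethine ylide, giving an N-methyl-1-aminodiene.

The single change between the two structures stands on C6: the ethyl member carries an ethyl group there, the cyano member a cyano group. Everything else in the two drawings is common to them. Each reactant is a vinyl azomethine ylide. N4 bears a formal positive charge, a methyl group and a double bond to the methylene carbon C9. C6 bears a formal negative charge and is bonded to N4 and to C7. C7 is double-bonded to C3, and C3 carries two methyl groups, one of them C2, which holds the migrating hydrogen H2. In both reactions the bond H2-C2 breaks and the bond H2-C9 forms. As drawn, N4-C9 and C3-C7 drop to single bonds, while C2-C3 and C7-C6 rise to double bonds. C6 belongs to neither bond to H2: N4 stands between it and C9, and C7 and C3 stand between it and C2. C6 is, however, one end of C7-C6. In each product N4 is a neutral amine nitrogen bonded to three carbons: its methyl group, C9, now a methyl group too, and C6. C6 keeps its ethyl or cyano group, and C6, C7, C3 and C2 form a diene with a methyl group on C3.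

One set of geometries, from B3LYP-D3(BJ)/def2-SVP, serves both kinds of energy, and the harmonic frequencies come from there too; no lower barrier is named where the two lie within 1.0 kcal/mol; all barriers here come from one level, B3LYP-D3(BJ)/def2-SVP, in the gas phase; a barrier means, for both members, the height above the reactant at its lowest located minimum; a zero-point-corrected energy holds the electronic energy and the zero-point energy of the harmonic vibrations.

The barriers in electronic energy are 5.7 kcal/mol for the ethyl member and 11.0 kcal/mol for the cyano member: the two lie 5.3 kcal/mol apart, and the ethyl member has the lower barrier.

The ethyl member's barrier stands at 3.5 kcal/mol and the cyano member's at 8.7 kcal/mol in the zero-point-corrected energy: the two lie 5.2 kcal/mol apart, and the ethyl member has the lower barrier.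

Between electronic energy and the zero-point-corrected energy the two barriers move by -2.2 kcal/mol (the ethyl member) and -2.3 kcal/mol (the cyano member); taken as the cyano member's barrier less the ethyl member's, the gap is +5.3 kcal/mol in electronic energy and +5.2 kcal/mol in the zero-point-corrected energy, a move of 0.1 kcal/mol.

Taking the counted pairs of the class together, 58 pairs of 63 reactions, a gap moves by 0.2 kcal/mol in the median where a barrier moves by 1.5 kcal/mol (sizes alone), and by 0.4 kcal/mol or less in eight pairs of ten; 32 of the pairs have a gap that is called in electronic energy: in the zero-point-corrected energy the order is kept in 28 of these, turned round in none and too close to call in 4; this pair is among those counted.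

Where a further pair of the class comes in, carry the gap over from electronic energy to the zero-point-corrected energy unchanged and allow 0.4 kcal/mol, which covers eight cases of ten; a barrier by itself moves by 1.5 kcal/mol in the median, at least twice as far as a gap (0.2 kcal/mol); these numbers are on the change of the kind of energy alone, not on how true the harmonic treatment is.

For this pair the gap's move is 0.1 kcal/mol: within the 0.4 kcal/mol that covers eight cases of ten; the pair's order holds: the ethyl member has the lower barrier in electronic energy and in the zero-point-corrected energy.

How often such an estimate holds was counted on some computed cases of the class; for further cases it may hold less often.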